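Every bond stays in place across this step, and start and end carry the same drawing: `O=[C:5](C1CC1)[CH:7]1[CH2:1][CH2:3][N:4]([CH2:9][CH2:2]1)[C:8](=O)[c:6]1cnc2c(cc(F)cc2)c1N1CCC(C#N)(C)CC1`. What happens here is a piperidine ring passing out of its chair. The ring in question runs N4-C3-C1-C7-C2-C9 and closes back on N4. The source of coordinates and energies is OrbMol v2 (a neural network potential). Now the groups on that ring. N4 carries C8, an amide carbonyl carbon, and C8 is bonded to C6 of a quinoline. That quinoline has a fluorine on its benzene ring. Next to C6 on the quinoline sits another piperidine, bonded through its nitrogen, with a methyl and a nitrile together on its far carbon. C7 carries C5, a ketone carbon that also holds a cyclopropyl ring. C1, C2, C3 and C9 are plain methylene carbons. N4 and C7 face each other across the ring, with the amide at one tip and the ketone at the other.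

The drawing leaves plenty open. Which chair does the walk start from, the one with C5 axial or the one with C5 equatorial? Is that chair the lower of the pair? What shape does the ring reach at the end? Does N4 stay flat along the way, and does the amide twist about C8-N4? What does the trip cost?

The chair is the one in which C5 on C7 is axial. Whether this chair is the lower of the two was not computed. The ring starts as a chair and ends as a boat-like form. The sum of the three bond angles at N4 reads 360° in the transition structure, against about 360° in the chair and about 360° in the boat-like form. The twist about C8-N4 (zero when flat) measures about 0° in the transition state. The measure is gas-phase electronic energy, from the first minimum, if nothing else is said. Leaving the chair takes a climb of 4.9 kcal/mol in electronic energy to the saddle point and carries a barrier of 5.9 kcal/mol in free energy at 298 K, low modes treated after Grimme. The path began from one initial conformer. The boat-like form holds a return barrier of 2.9 kcal/mol in electronic energy. The potential approximates ωB97M-V in def2-TZVPD. Counted from the start, the final form is 2.0 kcal/mol higher in electronic energy. In free energy at 298 K, end minus start is 2.3 kcal/mol. Other ways out of this chair, and the other chair, were not computed.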